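In `COC[C@H:6]1[CH:5]=[CH:9][CH2:1][S@@:4](=O)[O:8]1>>COC/[CH:6]=[CH:5]/[CH:9]=[CH2:1].O=[S:4]=[O:8]`, a methoxymethyl group sits on C6, the ring carbon that also bears O8. At the other end of the ring, C1 is a methylene end bonded to S4, and S4 carries a further oxygen outside the ring. C5 and C9 share the double bond of the ring, which holds six atoms as drawn. C5 is the neighbour of C6, and C9 is the neighbour of C1. Two bonds must break, C1-S4 and C6-O8. Reading the two sides against each other, C9-C5 drops to a single bond, C1-C9 and C5-C6 each rise to a double bond, and O8-S4 rises to a double bond as well. The products are the diene `C=C/C=C/COC` and `O=S=O`. The step drawn here, read from left to right, is a retro-hetero-Diels-Alder loss of sulfur dioxide from a sultine to a diene.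

The forecaster reasoned that C6-O8 should be further along than C1-S4 at the transition state. It reasoned that breaking C6-O8 would leave allylic character on C6 with support from the methoxymethyl group. O8 should meanwhile begin to acquire double-bond character to S4. The forecaster judged that C1-S4 would stretch in absolute terms and would lag as a fraction of its path. The forecaster assumed that no strong conjugative stabilization would ease the barrier.

What does the saddle point look like? The reacting atoms form a ring of six atoms on this endo path. Starting from C1-S4 measuring 1.85 Å at the reactant end of the path and C6-O8 measuring 1.44 Å, the optimised saddle point shows 2.26 Å for C1-S4 and 1.99 Å for C6-O8 at the transition state. The forecast of 2.35 Å for C1-S4 was 0.09 Å too long, which counts as a hit. For the carbon-oxygen distance, the forecast of 2.15 Å for C6-O8 was 0.16 Å too long.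

How far has each bond come? By bond order is meant the Wiberg bond order in the IAO basis, by charge the IAO charge, at B3LYP-D3(BJ)/def2-SVP. The bond order of C1-S4 at the transition state, 0.42, and that of C6-O8, 0.38, are about the same. C1-S4 stands at 53% of its change in bond order at the transition state, and C6-O8 stands at 60% of its change in bond order. The blind forecast that C6-O8 would be further along than C1-S4 at the transition state has the numbers leaning in its favour: they put C6-O8 ahead, though not by enough on every measure for a firm call. Within the carbon chain the calculation has C1-C9 with a bond order of 1.36 at the transition state, C5-C6 with a bond order of 1.37 and C9-C5 with a bond order of 1.48, and the sulfur-oxygen link of the ring appears as O8-S4 with a bond order of 1.08.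

Where does this point lie between reactant and products? This is a central transition state, and the two breaking bonds have made 57% of their change in bond order on average at the transition state. The path runs in one stage.

How high is the climb to it? What follows is free energy (harmonic, 1 atm) at ωB97M-V/def2-TZVP on geometries from B3LYP-D3(BJ)/def2-SVP in the gas phase wherever nothing else is named, with each barrier counted from the reactant at its lowest located minimum. The step has to pass a barrier in free energy (harmonic, 1 atm) above the reactant at its lowest located minimum at ωB97M-V/def2-TZVP//B3LYP-D3(BJ)/def2-SVP in the gas phase that comes to 22.5 kcal/mol. The blind forecast of 28.0 kcal/mol for the barrier in free energy (harmonic, 1 atm) above the reactant at its lowest located minimum at ωB97M-V/def2-TZVP//B3LYP-D3(BJ)/def2-SVP in the gas phase was 5.5 kcal/mol too high. Where the step ends, the calculation places a reaction energy of -6.9 kcal/mol in free energy (harmonic, 1 atm) between the separate, relaxed molecules of the two sides at ωB97M-V/def2-TZVP//B3LYP-D3(BJ)/def2-SVP in the gas phase.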